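Student: How high is the barrier for `CC(C)[N:2]=[N+:7]=[N-:4].c1coc([C:9]#[CH:3])n1>>CC(C)[n:2]1[n:7][n:4][c:9](-c2ncco2)[cH:3]1`, and what does its transition state look like?

Tutor: The forecaster thought of the oxazole ring on C9 straight away. It reasoned that this ring should polarise the alkyne and make the step somewhat easier than with a plain alkyl alkyne. Keep that thought in mind while we lay out the drawing, and take your time with the labels here.

As drawn, from left to right, this step is a 1,3-dipolar cycloaddition of an azide to an alkyne.

Partner A is `CC(C)[N:2]=[N+:7]=[N-:4]`, which bears N2, N4 and N7, and partner B is `[CH:3]#[C:9]c1ncco1`, which bears C3 and C9. In partner A, N2 carries the isopropyl group, N4 is the nitrogen at the free end of the azide, and N7 stands between them. In partner B, C3 is the terminal alkyne carbon with its hydrogen, and C9 carries the oxazole ring. In the product N2 is joined to C3 and N4 is joined to C9, so a ring of five atoms closes. Two new bonds form, N2-C3 and N4-C9.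

Now back to the forecaster. The forecaster argued that a step with no metal should remain demanding despite the help from the oxazole. It judged from these two thoughts how high the barrier should be.

The forecaster reasoned that C3 should be the easier carbon to reach, and that N2 should gain lone-pair character as the azide bends. It expected N2-C3 to be the shorter of the two forming bonds. The forecaster reasoned that the oxazole on C9 should stand in the way of N4, and that conjugation with that ring should delay full bonding. It expected N4-C9 to stay the longer one. The forecaster pictured the azide and the alkyne as only partly bent at the saddle point. It concluded that the transition state should be central.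

With those ideas on the table, we can turn to the calculation. The path has a single stage.

Begin with the distances across the closing ring. The optimised structure has N2-C3 at 2.11 Å at the transition state. The forecast of 2.18 Å for N2-C3 was 0.07 Å too long, which counts as a hit. The other new bond stands with N4-C9 at 2.31 Å. The forecast of 2.32 Å for N4-C9 was 0.01 Å too long, which counts as a hit. The finished ring, for comparison, has N2-C3 at 1.35 Å at the product end of the path and N4-C9 at 1.36 Å.

Next come the energies. What follows is electronic energy at ωB97M-V/def2-TZVP on geometries from B3LYP-D3(BJ)/def2-SVP in the gas phase wherever nothing else is named, with each barrier counted from the separated molecules. Which pair of frontier orbitals lies closer together? The gap from the HOMO of partner B to the LUMO of partner A at B3LYP-D3(BJ)/def2-SVP, 6.1 eV, is larger than the gap from the HOMO of partner A to the LUMO of partner B at B3LYP-D3(BJ)/def2-SVP, 5.6 eV.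

What does it cost to bring the two molecules into shape for reaction? Partner A needs 15.9 kcal/mol of electronic energy to distort partner A into its transition-state shape at B3LYP-D3(BJ)/def2-SVP in the gas phase. Partner B needs 9.1 kcal/mol of electronic energy to distort partner B into its transition-state shape at B3LYP-D3(BJ)/def2-SVP in the gas phase. Against that stands an electronic interaction energy of -11.7 kcal/mol between the two distorted partners at the transition state at B3LYP-D3(BJ)/def2-SVP in the gas phase.

Now for the height itself, which is the first half of your question. With the saddle point and the minima on both sides kept as optimised at B3LYP-D3(BJ)/def2-SVP, the barrier in electronic energy above the separated molecules in the gas phase comes to 13.2 kcal/mol at B3LYP-D3(BJ)/def2-SVP, 18.1 kcal/mol at B3LYP/6-31G(d), 17.1 kcal/mol at B3LYP-D3(BJ)/def2-TZVP, 18.1 kcal/mol at M06-2X/6-311+G(d,p) and 18.3 kcal/mol at ωB97M-V/def2-TZVP. The blind forecast of 23.0 kcal/mol for the barrier in electronic energy above the separated molecules at ωB97M-V/def2-TZVP//B3LYP-D3(BJ)/def2-SVP in the gas phase was 4.7 kcal/mol too high.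

How does a surrounding medium move that figure? Going from the gas phase to the SMD (solvation model based on density) continuum model of acetonitrile at B3LYP-D3(BJ)/def2-SVP, in electronic energy, moves the barrier, counted from the separated molecules, by 0.6 kcal/mol, which counts as about the same. Over the whole step, from one side of the arrow to the other, the calculation has a -79.0 kcal/mol reaction energy in electronic energy between the separate, relaxed molecules of the two sides at ωB97M-V/def2-TZVP//B3LYP-D3(BJ)/def2-SVP in the gas phase.

That leaves the second half of your question, the look of the saddle point, and for that we need bond orders and charges. Bond orders are Wiberg bond orders in the IAO basis and charges are IAO charges, at B3LYP-D3(BJ)/def2-SVP. The new bonds carry a bond order of 0.31 for N2-C3 at the transition state and a bond order of 0.25 for N4-C9. Among the bonds already present we have a bond order of 1.45 for N2-N7, a bond order of 2.17 for N7-N4 and a bond order of 2.47 for C3-C9.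

Take the reacting atoms one at a time. On N2 the calculation has -0.29 e on N2 at the reactant end of the path, then -0.19 e on N2 at the transition state. On N4 it has -0.23 e on N4 at the reactant end of the path, then -0.14 e on N4 at the transition state. On C3 there is -0.16 e on C3 at the reactant end of the path, then -0.16 e on C3 at the transition state. On C9 there is -0.04 e on C9 at the reactant end of the path, then -0.09 e on C9 at the transition state.

How far have the new bonds travelled? N2-C3 has covered 24% of the way to its product bond order, and N4-C9 has covered 19% of the way to its product bond order. On average the two forming bonds stand at 21% of their change in bond order. As for the character of this saddle point, the blind forecast that the transition state would be central does not hold: this is an early transition state.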